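Methyl groups and a furan ring sit on or next to the reacting atoms in `C[C:3]#[N+:9][C-:5](c1ccco1)[CH:8]=[C:4](C)[CH3:10]>>C/[CH:3]=[N:9]/[C:5](c1ccco1)=[CH:8]\[C:4](C)=[CH2:10]`. C3, the nitrile carbon, carries one methyl group, and N9 beside it bears the formal positive charge. C5 bears the formal negative charge and the furan ring, and it is joined to C8, which holds one hydrogen. C4, at the far end of the vinyl group, holds two methyl groups, and C10 is the carbon of one of them, with H10 among its hydrogens. Counted along the chain, C10, C4, C8, C5, N9 and C3 make six atoms in a row.

As drawn, from left to right, this step is a [1,6] shift of hydrogen from a methyl group, cis to the dipole on the far carbon of the vinyl group, to the nitrile carbon of a C-vinyl nitrile ylide, giving a 2-azatriene.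

In the drawing, H10-C10 breaks and H10-C3 forms. C10-C4 rises to a double bond, C4-C8 drops to a single bond, C8-C5 rises to a double bond and C3-N9 drops from a triple to a double bond. The saddle point and the minima on both sides were optimised at B3LYP-D3(BJ)/def2-SVP in the gas phase, and every other level is a single point on those geometries. How high is the barrier of this shift, what does each level give for it, and how far do the values lie apart?

unless something else is named, an energy here is an electronic energy at B3LYP-D3(BJ)/def2-SVP in the gas phase and a barrier is counted from the reactant at its lowest located minimum. The shift has a barrier of 11.2 kcal/mol at B3LYP-D3(BJ)/def2-SVP in the gas phase, in electronic energy, above the reactant at its lowest located minimum. The series of single points opens with a barrier of 11.9 kcal/mol at B3LYP/def2-SVP//B3LYP-D3(BJ)/def2-SVP in the gas phase, in electronic energy, above the reactant at its lowest located minimum. Next comes a barrier of 12.0 kcal/mol at B3LYP/6-31G(d)//B3LYP-D3(BJ)/def2-SVP in the gas phase, in electronic energy, above the reactant at its lowest located minimum. The third single point yields a barrier of 13.6 kcal/mol at M06-2X/6-31G(d)//B3LYP-D3(BJ)/def2-SVP in the gas phase, in electronic energy, above the reactant at its lowest located minimum. The fourth yields a barrier of 9.5 kcal/mol at PBE0-D3(BJ)/def2-SVP//B3LYP-D3(BJ)/def2-SVP in the gas phase, in electronic energy, above the reactant at its lowest located minimum. The series closes with a barrier of 14.2 kcal/mol at ωB97M-V/def2-TZVP//B3LYP-D3(BJ)/def2-SVP in the gas phase, in electronic energy, above the reactant at its lowest located minimum.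

What separates the reactant and the product of the step? The calculation assigns the step a reaction energy of -20.5 kcal/mol at B3LYP-D3(BJ)/def2-SVP in the gas phase, in electronic energy, between the reactant and the product, each at its lowest located minimum. The single points begin with a reaction energy of -19.8 kcal/mol at B3LYP/def2-SVP//B3LYP-D3(BJ)/def2-SVP in the gas phase, in electronic energy, between the reactant and the product, each at its lowest located minimum. Second in the series stands a reaction energy of -21.6 kcal/mol at B3LYP/6-31G(d)//B3LYP-D3(BJ)/def2-SVP in the gas phase, in electronic energy, between the reactant and the product, each at its lowest located minimum. The third entry is a reaction energy of -24.3 kcal/mol at M06-2X/6-31G(d)//B3LYP-D3(BJ)/def2-SVP in the gas phase, in electronic energy, between the reactant and the product, each at its lowest located minimum. The fourth entry is a reaction energy of -20.4 kcal/mol at PBE0-D3(BJ)/def2-SVP//B3LYP-D3(BJ)/def2-SVP in the gas phase, in electronic energy, between the reactant and the product, each at its lowest located minimum. The last entry is a reaction energy of -25.2 kcal/mol at ωB97M-V/def2-TZVP//B3LYP-D3(BJ)/def2-SVP in the gas phase, in electronic energy, between the reactant and the product, each at its lowest located minimum.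

How far does each single point stand from the barrier at the level of the geometry? Taken in the same order, going from B3LYP-D3(BJ)/def2-SVP to B3LYP/def2-SVP//B3LYP-D3(BJ)/def2-SVP, in electronic energy in the gas phase, moves the barrier, counted from the reactant at its lowest located minimum, by 0.7 kcal/mol: the two values count as about the same. For the next single point, going from B3LYP-D3(BJ)/def2-SVP to B3LYP/6-31G(d)//B3LYP-D3(BJ)/def2-SVP, in electronic energy in the gas phase, moves the barrier, counted from the reactant at its lowest located minimum, by 0.8 kcal/mol: the two values count as about the same. In the third case, going from B3LYP-D3(BJ)/def2-SVP to M06-2X/6-31G(d)//B3LYP-D3(BJ)/def2-SVP, in electronic energy in the gas phase, raises the barrier, counted from the reactant at its lowest located minimum, by 2.4 kcal/mol. In the fourth case, going from B3LYP-D3(BJ)/def2-SVP to PBE0-D3(BJ)/def2-SVP//B3LYP-D3(BJ)/def2-SVP, in electronic energy in the gas phase, lowers the barrier, counted from the reactant at its lowest located minimum, by 1.7 kcal/mol. For the remaining single point, going from B3LYP-D3(BJ)/def2-SVP to ωB97M-V/def2-TZVP//B3LYP-D3(BJ)/def2-SVP, in electronic energy in the gas phase, raises the barrier, counted from the reactant at its lowest located minimum, by 3.0 kcal/mol.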